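Question: for the step `Fc1cccc(/[CH:9]=[S+:3]/[O-:2])c1.FC(F)(F)[C:8]#[CH:1]>>Fc1cccc([C@@H:9]2[S:3][O:2][CH:1]=[C:8]2C(F)(F)F)c1`, which bonds are made and changed between which atoms, and where does its barrier stand among the steps of its class?

C9-C8 and O2-C1 have to be made, and no bond has to break outright. The step drawn here, read from left to right, is a 1,3-dipolar cycloaddition of a sulfine (a thiocarbonyl oxide) to an alkyne. In the sulfine `[O-:2]/[S+:3]=[CH:9]/c1cccc(F)c1` the reacting unit is the chain C9, S3, O2. C9 carries one hydrogen and a benzene ring with a fluorine meta to C9, and it is double-bonded to S3. S3 bears the formal positive charge, and O2, joined to S3 by a single bond, bears the formal negative charge. In the alkyne `[CH:1]#[C:8]C(F)(F)F` the reacting atoms are C8 and C1, joined by a triple bond. C1 is the terminal carbon and carries one hydrogen; C8 carries the trifluoromethyl group. The two ends of the sulfine chain, C9 and O2, are the atoms that meet the alkyne: C9 meets C8, the carbon with the trifluoromethyl group, and O2 meets C1, the carbon with the hydrogen. S3 takes no new partner. At the saddle point the reacting atoms C9, S3, O2, C1 and C8 form a ring of five atoms. Then C9-S3 drops to a single bond and C8-C1 drops to a double bond. The link between O2 and S3 is drawn single on both sides. What is new in `Fc1cccc([C@@H:9]2[S:3][O:2][CH:1]=[C:8]2C(F)(F)F)c1` is the ring of C9, S3, O2, C1 and C8, with both formal charges gone. C9 is now a stereocentre bearing hydrogen, the fluorinated benzene ring, S3 and C8.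

On geometries from B3LYP-D3(BJ)/def2-SVP throughout: electronic energies in the gas phase, with barriers from the separated molecules. -1.0 kcal/mol: by so much this step's barrier moves from M06-2X/def2-TZVP, 15.8 kcal/mol, to ωB97M-V/def2-TZVP, 14.8 kcal/mol. Of its class 511 steps are computed alike: for them that move has a median of -0.5 kcal/mol, and eight of ten lie between -1.1 kcal/mol and +0.2 kcal/mol: this step lies inside that span. Between M06-2X/def2-TZVP and ωB97M-V/def2-TZVP the class's median move is small, -0.5 kcal/mol: on a next step of this class computed alike it is the allowance that counts: 0.7 kcal/mol around the barrier at M06-2X/def2-TZVP with the median added, as in eight of ten or more of these steps. Tried on this step: 15.3 kcal/mol expected, 14.8 kcal/mol found at ωB97M-V/def2-TZVP: off by 0.5 kcal/mol, inside the allowance.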